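What barrier, what lengths of the forming bonds and what kind of transition state belong to the step `O=[C:9]=[CH:5]C(F)(F)F.Fc1cc(F)cc([CH:4]=[O:1])c1>>O=[C:9]1[C@H:5](C(F)(F)F)[C@@H:4](c2cc(F)cc(F)c2)[O:1]1`?

The forecaster saw the structures, the bonds that change, the level, the medium and the question, and no number of the calculation. The step drawn here, read from left to right, is a [2+2] cycloaddition of a ketene with a carbonyl compound to a beta-lactone. Partner A is `O=[C:9]=[CH:5]C(F)(F)F`, which bears C5 and C9, and partner B is `[O:1]=[CH:4]c1cc(F)cc(F)c1`, which bears O1 and C4. In partner A, C9 carries a double bond to its own oxygen and a double bond to C5, and C5 bears a hydrogen and the trifluoromethyl group. In partner B, C4 is the aldehyde carbon, double-bonded to O1 and attached to a benzene ring with a fluorine at each meta position. Two bonds form, C5-C4 and C9-O1. C5-C9 drops to a single bond, and C4-O1 drops to a single bond. The product holds a four-membered ring. In that ring C5 is joined to C9 and C4, and O1 is joined to C4 and C9.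

The forecaster pictured a lone pair on O1 engaging the electrophilic C9 first. It expected C5-C4 to close afterward onto a C4 turned cationic. It reasoned that the trifluoromethyl group would make C9 more electrophilic and would drain nucleophilicity from C5. The forecaster judged that the two ring fluorines would roughly balance in their effects on partner B. The forecaster assumed that neither catalyst nor solvent would stabilize the polarized transition state, and that the encounter of two molecules in the gas phase would add an entropic cost. From these costs it inferred its figure for the free-energy barrier. It expected C9-O1 to be well advanced at the transition state and C5-C4 to stay long. Averaged over the two bonds, the structure should be central.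

Now the calculation. Its saddle point carries a single imaginary frequency of 243i cm-1. The path has a single stage.

The saddle point has C5-C4 measuring 2.41 Å at the transition state. The forecast of 2.30 Å for C5-C4 was 0.11 Å too short, which counts as a hit. On the oxygen side the structure has C9-O1 measuring 1.58 Å. The forecast of 1.90 Å for C9-O1 was 0.32 Å too long. The finished ring has C5-C4 measuring 1.54 Å at the product end of the path and C9-O1 measuring 1.37 Å.

How far have the bonds come? Charges are IAO charges and bond orders are Wiberg bond orders in the IAO basis, at B3LYP-D3(BJ)/def2-SVP. The forming pair shows C5-C4 with a bond order of 0.29 at the transition state and C9-O1 with a bond order of 0.64. The two bonds drawn double in the reactants show C5-C9 with a bond order of 1.29 and C4-O1 with a bond order of 1.33. C5-C4 has covered 30% of the way to its product bond order, and C9-O1 has covered 60% of the way to its product bond order. The two forming bonds have made 45% of their change in bond order on average. The blind forecast that the transition state would be central holds: this is a central transition state. C9-O1 is further along than C5-C4 at the transition state. C5-C4 makes up 39% of the stretching of the two forming bonds in the imaginary mode, and C9-O1 makes up 61% of the stretching of the two forming bonds in the imaginary mode.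

The frontier orbitals of the separated partners offer two pairings. The gap from the HOMO of partner A to the LUMO of partner B at B3LYP-D3(BJ)/def2-SVP, 5.3 eV, and the gap from the HOMO of partner B to the LUMO of partner A at B3LYP-D3(BJ)/def2-SVP, 5.4 eV, are about the same.

Energies come next. Unless something else is named, an energy here is a free energy (low modes after Grimme, 1 atm) at ωB97M-V/def2-TZVP on geometries from B3LYP-D3(BJ)/def2-SVP in the gas phase, and a barrier is counted from the separated molecules. The step as a whole comes with a -10.9 kcal/mol reaction energy in free energy (low modes after Grimme, 1 atm) between the separate, relaxed molecules of the two sides at ωB97M-V/def2-TZVP//B3LYP-D3(BJ)/def2-SVP in the gas phase. What does it cost to bring the partners into the saddle-point geometry? The electronic distortion energy of partner A at B3LYP-D3(BJ)/def2-SVP in the gas phase, 28.1 kcal/mol, is larger than that of partner B, 6.8 kcal/mol. The 28.1 kcal/mol of electronic energy to distort partner A, the 6.8 kcal/mol of electronic energy to distort partner B and the electronic interaction energy of -17.7 kcal/mol between them add up to the barrier of 17.2 kcal/mol in electronic energy above the separated molecules at B3LYP-D3(BJ)/def2-SVP in the gas phase.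

The last question is the barrier itself. With the saddle point and the minima on both sides kept as optimised at B3LYP-D3(BJ)/def2-SVP, the barrier in free energy (low modes after Grimme, 1 atm) above the separated molecules in the gas phase comes to 32.8 kcal/mol at B3LYP-D3(BJ)/def2-SVP, 36.8 kcal/mol at B3LYP/6-31G(d), 35.6 kcal/mol at B3LYP-D3(BJ)/def2-TZVP, 32.3 kcal/mol at PBE0-D3(BJ)/def2-TZVP and 38.5 kcal/mol at ωB97M-V/def2-TZVP. The blind forecast of 32.0 kcal/mol for the barrier in free energy (low modes after Grimme, 1 atm) above the separated molecules at ωB97M-V/def2-TZVP//B3LYP-D3(BJ)/def2-SVP in the gas phase was 6.5 kcal/mol too low.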